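Which bonds change when these two molecules react, and how high is the climb?

Good question, and the way to answer it is to read the structures slowly, one atom at a time. We begin at the reactant end of the path, with both molecules as drawn: `C1CC1[N+:3](=[CH2:9])[O-:2].FC(F)C[C:6]#[CH:8]>>FC(F)C[C:6]1=[CH:8][O:2][N:3](C2CC2)[CH2:9]1`. As drawn, from left to right, this step is a 1,3-dipolar cycloaddition of a nitrone to an alkyne.

Take the left-hand molecule. N3 carries the positive charge. It is bonded to O2, which carries the negative charge, to the methylene carbon C9 by a double bond, and to a cyclopropyl ring. Now the right-hand molecule. C6 and C8 are joined by a triple bond. C8 is the terminal carbon and bears a hydrogen, while C6 bears a methylene group that leads on to a carbon with two fluorines.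

Compare the two sides of the arrow and you can read off what must happen. C9-C6 forms and O2-C8 forms, so the two molecules become one. The product holds a five-membered ring, with its oxygen and nitrogen bonded to each other. C9-N3 drops to a single bond, and C6-C8 is drawn as a double bond on the product side. The cyclopropyl ring and the chain with the fluorines stay outside the bonds that the arrow changes.

Now we can follow the path, and two conventions apply to everything that comes next. For the energies, unless something else is named, an energy here is an electronic energy at B3LYP-D3(BJ)/def2-SVP in the gas phase and a barrier is counted from the complex of the two partners. For the bonds, bond orders are Wiberg bond orders in the IAO basis and charges are IAO charges.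

Where on the path does the transition state lie? The transition state is reached at 41% of the stretch of the path in which the bonds change.

At that point, look at the two new bonds, C9-C6 and O2-C8. 41% of the way along the stretch of the path in which the bonds change, the electronic energy at B3LYP-D3(BJ)/def2-SVP in the gas phase lies 16.6 kcal/mol above the complex of the two partners; C9-C6 measures 2.14 Å (bond order 0.37), O2-C8 measures 2.11 Å (0.33).

How far have the bond changes come at that point? Judged by how far the bond changes have come at the transition state, 33% on average (under 40% early, over 60% late), the transition state is early; the per cent of the stretch says where it lies on the way, which is another measure.

How high is the climb? The climb comes out as a barrier of 16.6 kcal/mol above the complex of the two partners, in electronic energy at B3LYP-D3(BJ)/def2-SVP in the gas phase. Right beside it stands a barrier of 19.9 kcal/mol above the complex of the two partners, in electronic energy at ωB97M-V/def2-TZVP//B3LYP-D3(BJ)/def2-SVP in the gas phase. The path runs in one stage.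

Now look once again at the atoms of C9-C6 and O2-C8. 100% of the way along the stretch of the path in which the bonds change, the electronic energy at B3LYP-D3(BJ)/def2-SVP in the gas phase lies 30.3 kcal/mol below the complex of the two partners; C9-C6 measures 1.54 Å (bond order 0.96), O2-C8 measures 1.45 Å (1.00). From the point at 100% of that stretch the energy has 9.5 kcal/mol yet to fall to the minimum at the product end of the path. The calculation gives a reaction energy of -39.8 kcal/mol between the minima at the two ends of the path, in electronic energy at B3LYP-D3(BJ)/def2-SVP in the gas phase.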